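`COC[C:3]([C-:1](C(F)(F)F)[N+:2](C)=[CH2:7])=[O:5]`

We change one thing on the board: the group on C3 is methoxymethyl in one structure and propyl in the other. Here is the methoxymethyl reaction as drawn, `COC[C:3]([C-:1](C(F)(F)F)[N+:2](C)=[CH2:7])=[O:5]>>COC[C:3]1=[C:1](C(F)(F)F)[N:2](C)[CH2:7][O:5]1`, and here is the propyl reactant, `[CH2:7]=[N+:2](C)[C-:1]([C:3](=[O:5])CCC)C(F)(F)F`. Walking out from C3 along the methoxymethyl group, we pass a methylene and then an oxygen with its methyl; the propyl chain has a methylene in that oxygen's place.

Now the reacting atoms. The methylene end C7 sits on N2, N2 sits on C1, C1 sits on C3, and C3 carries O5. The new bond is C7-O5, and it closes a ring. The drawn product has a five-membered ring. On the way, C1-C3 rises to a double bond, C3-O5 drops to a single bond, and N2-C7 drops to a single bond. The varied group stands on C3: no bond to C3 forms or breaks, and its neighbour O5 is an atom that gains a bond.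

We put three questions on the board. How high is the barrier with each group? How far has C7-O5 come at each transition state? Where does each step end?

Before we write a single energy, we agree on terms: the setting, unless another is named: electronic energy, ωB97M-V/def2-TZVP//B3LYP-D3(BJ)/def2-SVP, the gas phase, with a barrier measured from the reactant at its lowest located minimum. Back to the two groups: in the calculation, from the propyl member to the methoxymethyl member the barrier in electronic energy above the reactant at its lowest located minimum at ωB97M-V/def2-TZVP//B3LYP-D3(BJ)/def2-SVP in the gas phase goes up by 1.1 kcal/mol, from 1.3 kcal/mol to 2.4 kcal/mol.

We turn to each member's transition state, and the bond to look at is C7-O5, at O5, next door to C3. We need a definition here: bond orders are Wiberg bond orders in the IAO basis, at B3LYP-D3(BJ)/def2-SVP. Setting the two computed structures side by side, the share of its change in bond order that C7-O5 has made at the transition state of the propyl member, 30%, and that at the transition state of the methoxymethyl member, 31%, are about the same. Along each path, the transition state is early in both members.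

Where does the step end? Both members arrive at the ring, and the reaction energy in electronic energy between the reactant and the product, each at its lowest located minimum at ωB97M-V/def2-TZVP//B3LYP-D3(BJ)/def2-SVP in the gas phase for the propyl member, -17.5 kcal/mol, is lower than that for the methoxymethyl member, -15.4 kcal/mol. A second pair of barriers belongs on the board too, and there the barrier in electronic energy above the reactant at its lowest located minimum at B3LYP-D3(BJ)/def2-SVP in the gas phase for the methoxymethyl member, 4.8 kcal/mol, is higher than that for the propyl member, 3.5 kcal/mol.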